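Student: My notes quote "the barrier" of this cycloaddition as several different figures; how high is it, and counted from where?

Tutor: Start with the structures. The diene `C/[CH:7]=[CH:3]/[CH:4]=[CH:6]/CO` carries a methyl group on C7 and a hydroxymethyl group on C6. The alkene partner `O=C[CH:8]=[CH2:2]` carries an aldehyde group on C8, while C2 is a plain methylene end. C7-C2 forms and C6-C8 forms, so the six-membered ring of `C[C@H:7]1[CH:3]=[CH:4][C@@H:6](CO)[C@H:8](C=O)[CH2:2]1` closes. In the drawn product C3-C4 rises to a double bond, while C7-C3, C4-C6 and C8-C2 drop to single bonds. The reacting atoms form a ring of six at the saddle point, and the arrangement is exo with the aldehyde s-cis.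

Somebody who sees only these drawings has to estimate. The forecaster reasoned that two new sigma bonds should be worth more than the two pi bonds given up. It thought that the new ring would cost nothing extra, so the forecaster expected a clear release of energy. The forecaster argued that the aldehyde group should help the addition. The two alkyl-type groups on the diene ends were expected to help slightly while getting in the way at both new bonds. The forecaster judged that the exo arrangement should add something to the climb.

Now the convention: barriers are counted from the separated molecules; unless something else is named they are given in electronic energy, in the gas phase, at ωB97M-V/def2-TZVP//B3LYP-D3(BJ)/def2-SVP. For the bare climb the calculation finds a barrier in electronic energy above the separated molecules at ωB97M-V/def2-TZVP//B3LYP-D3(BJ)/def2-SVP in the gas phase that comes to 17.7 kcal/mol. On that figure, the blind forecast of 21.0 kcal/mol for the barrier in electronic energy above the separated molecules at ωB97M-V/def2-TZVP//B3LYP-D3(BJ)/def2-SVP in the gas phase was 3.3 kcal/mol too high. The other side of the path has a reaction energy in electronic energy between the separate, relaxed molecules of the two sides at ωB97M-V/def2-TZVP//B3LYP-D3(BJ)/def2-SVP in the gas phase that comes to -44.4 kcal/mol. The blind forecast of -40.0 kcal/mol for the reaction energy in electronic energy between the separate, relaxed molecules of the two sides at ωB97M-V/def2-TZVP//B3LYP-D3(BJ)/def2-SVP in the gas phase was 4.4 kcal/mol too high.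

Next, change the kind of energy and keep the saddle point. With vibrations included at their lowest level, the same step shows a barrier in electronic energy with zero-point energy above the separated molecules at ωB97M-V/def2-TZVP//B3LYP-D3(BJ)/def2-SVP in the gas phase that comes to 19.8 kcal/mol. The thermal step gives a barrier in enthalpy above the separated molecules at ωB97M-V/def2-TZVP//B3LYP-D3(BJ)/def2-SVP in the gas phase that comes to 18.9 kcal/mol. Then comes a barrier in free energy (harmonic, 1 atm) above the separated molecules at ωB97M-V/def2-TZVP//B3LYP-D3(BJ)/def2-SVP in the gas phase that comes to 32.9 kcal/mol. There is also a gentler handling of soft vibrations. After Grimme, each vibration's entropy is placed between that of a harmonic oscillator and that of a free rotor, closer to the rotor the softer the vibration is, while zero-point energy and enthalpy stay harmonic. Treated that way, the step has a barrier in free energy (low modes after Grimme, 1 atm) above the separated molecules at ωB97M-V/def2-TZVP//B3LYP-D3(BJ)/def2-SVP in the gas phase that comes to 33.4 kcal/mol. Changing the standard state as well leads to a barrier in free energy (low modes after Grimme, 1 M) above the separated molecules at ωB97M-V/def2-TZVP//B3LYP-D3(BJ)/def2-SVP in the gas phase that comes to 31.5 kcal/mol.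

Finally, move the starting point. The two partners can form a complex, and from there the optimised structures yield a barrier in electronic energy above the complex of the two partners at ωB97M-V/def2-TZVP//B3LYP-D3(BJ)/def2-SVP in the gas phase that comes to 19.9 kcal/mol. The free-energy version of that count is a barrier in free energy (harmonic, 1 atm) above the complex of the two partners at ωB97M-V/def2-TZVP//B3LYP-D3(BJ)/def2-SVP in the gas phase that comes to 23.5 kcal/mol.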